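`C[C:7]#[N+:8][O-:5].O=C1CCC[CH:9]=[C:2]1F`

The bonds that change in this cycloaddition lie in a ring of five atoms: C7, N8 and O5 of the nitrile oxide `CC#[N+][O-]`, and C2 and C9 of the fluorinated cyclohexenone `O=C1CCCC=C1F`. With labels on the reacting atoms the step is `C[C:7]#[N+:8][O-:5].O=C1CCC[CH:9]=[C:2]1F>>C[C:7]1=[N:8][O:5][C@@H:9]2CCCC(=O)[C@:2]12F`. In the three-atom partner, C7 bears the methyl group and is triply bonded to N8, which is drawn with a positive formal charge; O5 is the terminal atom and is drawn with a negative one. In the enone, C2 bears the fluorine and is joined to the carbonyl carbon, while C9 is the other end of the double bond and carries a hydrogen.

The drawn structures fix what has to happen. C7-C2 forms and O5-C9 forms, and these two new bonds close the ring. C7-N8 drops to a double bond. C2-C9 drops to a single bond. The product `C[C:7]1=[N:8][O:5][C@@H:9]2CCCC(=O)[C@:2]12F` is thus bicyclic: the new heterocycle shares the edge between C2 and C9 with the six-membered carbocycle, and fluorine ends up on a ring-fusion carbon.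

Three questions are left open by the drawings. How high is the barrier? Where on the path does the transition state lie? How far has each of the two new bonds come when it is reached?

Two conventions are needed. For the energies, unless something else is named, an energy here is an electronic energy at B3LYP-D3(BJ)/def2-SVP in the gas phase, and a barrier is counted from the complex of the two partners. For the bonding, by bond order is meant the Wiberg bond order in the IAO basis, by charge the IAO charge.

On the way up, the quantities to watch are the two distances across the gap between the partners and the bond orders that go with them. In the calculation, at 23% of the stretch of the path in which the bonds change the electronic energy at B3LYP-D3(BJ)/def2-SVP in the gas phase is 16.1 kcal/mol above the complex of the two partners, with C7-C2 at 2.36 Å (bond order 0.13), O5-C9 at 2.29 Å (0.16).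

Next comes the top of the profile. The computed path has an 18.7 kcal/mol barrier in electronic energy above the complex of the two partners at B3LYP-D3(BJ)/def2-SVP in the gas phase. A single-point evaluation on the same geometry yields a 19.6 kcal/mol barrier in electronic energy above the complex of the two partners at ωB97M-V/def2-TZVP//B3LYP-D3(BJ)/def2-SVP in the gas phase. As to its position, the transition state lies at 39% of the stretch of the path in which the bonds change, and judged by how far the bond changes have come, the transition state is early.

The third question concerns the two new bonds at that geometry. Here O5-C9 and C7-C2 are about equally far along at the transition state. Over the whole course, the path has a single stage.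

What remains is the product end, where the same two distances can be read again, now as bonds of the closed ring, along with the energy of the system relative to the starting complex. Close to the end, at 99% of the stretch of the path in which the bonds change the electronic energy at B3LYP-D3(BJ)/def2-SVP in the gas phase is 19.8 kcal/mol below the complex of the two partners, with C7-C2 at 1.57 Å (bond order 0.91), O5-C9 at 1.60 Å (0.84).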